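`C[C:9](=O)[O:1]/[C:3](C)=[N:7]/c1cccc(Cl)c1>>C[C:9](=O)[N:7](c1cccc(Cl)c1)[C:3](C)=[O:1]`

`COC/[N:7]=[C:3](\C)[O:1][C:9](C)=O>>COC[N:7]([C:3](C)=[O:1])[C:9](C)=O`

As drawn, from left to right, either reaction is a Mumm rearrangement.

In both reactions the reacting core is the same: an acetyl group, with C9 as its carbonyl carbon, is bound through O1 to C3, and C3 carries a methyl group and a double bond to N7. Each reactant is an acyl isoimide, with C3 and C9 on either side of O1. In both, N7-C9 forms and O1-C9 breaks, and the acetyl group holding C9 passes from oxygen to nitrogen. C3-O1 rises to a double bond, and C3-N7 drops to a single bond. The one group that differs sits directly on N7, an atom that gains a bond in the reaction. In the 3-chlorophenyl member it is a benzene ring joined to N7 through a ring carbon, with chlorine at the meta position. In the methoxymethyl member it is a methylene carbon joined to N7 and bearing a methoxy group. This group is attached to neither C3 nor C9, and its bond to N7 stays intact. Each product is an imide: N7 bears the group that differs and two acetyl groups, one with C9 and one with C3 as its carbonyl carbon, and O1 is the carbonyl oxygen at C3.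

Which barrier is the lower is said only for gaps over 1.0 kcal/mol; the two barriers have the same kind of zero: the reactant at its lowest located minimum; one set of geometries, from B3LYP-D3(BJ)/def2-SVP, serves both kinds of energy, and the harmonic frequencies come from there too; the level B3LYP-D3(BJ)/def2-SVP and the gas phase apply to every barrier here; 298.15 K and 1 atm, ideal gas, are the conditions of the free energies.

In electronic energy the barrier is 17.7 kcal/mol for the 3-chlorophenyl member and 16.4 kcal/mol for the methoxymethyl member, a gap of 1.3 kcal/mol with the methoxymethyl member as the lower.

In free energy, the 3-chlorophenyl member has a barrier of 18.3 kcal/mol and the methoxymethyl member one of 17.1 kcal/mol; between the two lies a gap of 1.2 kcal/mol, the methoxymethyl member being the lower.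

Between electronic energy and free energy the two barriers move by +0.6 kcal/mol (the 3-chlorophenyl member) and +0.7 kcal/mol (the methoxymethyl member); with its sign, as the methoxymethyl member's barrier less the 3-chlorophenyl member's, the gap reads -1.3 kcal/mol and then -1.2 kcal/mol: a move of 0.1 kcal/mol.

For the 141 pairs counted in this class, which 117 reactions make up, a single barrier moves by a median of 0.3 kcal/mol, the gap of a pair by a median of 0.3 kcal/mol, signs left aside; eight of ten gaps stay within 0.6 kcal/mol; where the gap is called in electronic energy, in 74 pairs, the order holds in free energy in 69, turns in none and is too close to call in 5; the count takes in this pair too.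

Where a further pair of the class comes in, the gap in electronic energy carries over to free energy as it is, within 0.6 kcal/mol in eight cases of ten; the barriers themselves move no further in this class: 0.3 kcal/mol in the median against 0.3 kcal/mol; what is counted is what the change of the kind of energy does to a pair's gap, not the error of the harmonic treatment.

This pair's gap moves by 0.1 kcal/mol, within the allowance of 0.6 kcal/mol; the methoxymethyl member has the lower barrier in electronic energy and in free energy alike: the order holds.

How often such an estimate holds was counted on some computed cases of the class; for further cases it may hold less often.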